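The reactant `[OH:4][N:5]=[C:9]1CNC1` carries its reacting atoms outside a four-membered ring. C9 is a ring carbon, flanked by two methylene groups that are joined through the ring nitrogen. Outside the ring, C9 is drawn with a double bond to N5, N5 is bonded to O4, and O4 bears the hydrogen H4. In the product `[O-:4][NH:5][C+:9]1CNC1` the same hydrogen sits on N5, O4 is drawn with a negative formal charge and C9 with a positive one. The change in connectivity is therefore compact: O4-H4 breaks and N5-H4 forms, between two atoms that are themselves directly bonded. The whole step, with labels, is `C1NC[C:9]1=[N:5][OH:4]>>C1NC[C+:9]1[NH:5][O-:4]`.

A forecast made from the structures alone is worth retelling ahead of any number. The forecaster reasoned that a hydrogen passing between two directly bonded atoms would have to bridge both of them in a triangle with O4 and N5. It argued that both partial bonds would be badly bent and weak in that arrangement, so the cost was expected to be large. The forecaster judged that the ring nitrogen could not relay the hydrogen, so no cheaper route was expected. The forecaster thought the product would be the less stable tautomer, and it inferred that the transition state would therefore lie toward the product side. Since the hydrogen was pictured as bridging both atoms at the saddle, the forecaster expected the two bonds to hydrogen to change together. It also expected a single stage with no intermediate shoulder.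

Two conventions apply to what follows. On energies, unless something else is named, an energy here is an electronic energy at B3LYP-D3(BJ)/def2-SVP in the gas phase, and a barrier is counted from the minimum at the reactant end of the path. On bonding, bond orders are Wiberg bond orders in the IAO basis.

The path can now be followed from the reactant end, with attention on where H4 stands relative to its two partners. Near the start of the relevant stretch, 12% into the stretch of the path in which the bonds change, the electronic energy at B3LYP-D3(BJ)/def2-SVP in the gas phase stands at 21.0 kcal/mol above the minimum at the reactant end of the path; N5-H4 is 1.48 Å long (bond order 0.06), O4-H4 is 0.98 Å long (0.77).

What to look at next is the top of the profile, and the same two distances and bond orders there. In the calculation, 74% into that stretch the energy stands at 56.6 kcal/mol; N5-H4 is 1.12 Å long (bond order 0.55), O4-H4 is 1.30 Å long (0.27). This point is the saddle point: the transition state comes at 74% of the stretch of the path in which the bonds change. As to its position, the blind forecast that the transition state would be late holds: judged by how far the bond changes have come, the transition state is late.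

How do the two bonds to H4 stand to one another along the way? The computed progress is that O4-H4 reaches half of its change at 55% of the stretch of the path in which the bonds change, while N5-H4 reaches half of its change at 61% of that stretch. Concerning the sequence, the blind forecast that the two bonds would change together along the path has the numbers leaning against it: they put O4-H4 ahead, though not by enough on every measure for a firm call. The forecast that the path would run in one stage holds: the path has a single stage.

There remains the height of the climb. The path's own level yields a 56.6 kcal/mol barrier in electronic energy above the minimum at the reactant end of the path at B3LYP-D3(BJ)/def2-SVP in the gas phase. A single-point energy on the same geometries gives a 58.4 kcal/mol barrier in electronic energy above the minimum at the reactant end of the path at ωB97M-V/def2-TZVP//B3LYP-D3(BJ)/def2-SVP in the gas phase. For the barrier itself, the blind forecast of 52.0 kcal/mol for the barrier in electronic energy above the minimum at the reactant end of the path at B3LYP-D3(BJ)/def2-SVP in the gas phase came out 4.6 kcal/mol too low.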